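`c1c(ccc(c1)C)-c1nc(NNC)n[n:9]c1.c1cc(ccc1[CH2:7][Br:5])F`

Which of the numbers quoted for this step is "the barrier"?

Two bonds have to change, N9-C7 and C7-Br5, and both carry their labels in the reaction as drawn: `c1c(ccc(c1)C)-c1nc(NNC)n[n:9]c1.c1cc(ccc1[CH2:7][Br:5])F>>c1cc([CH2:7][n+:9]2cc(-c3ccc(C)cc3)nc(n2)NNC)ccc1F.[Br-:5]`. N9-C7 forms and C7-Br5 breaks. The substrate bonds through ring nitrogen N9, which carries a formal positive charge in the product; the fluorobenzyl bromide offers its methylene carbon C7 and gives up bromide. In kind, the step is a substitution of halide by a pyridine-type ring nitrogen.

Between these two sides lies one saddle point, and its height can be quoted in several ways. How high is it? In which kind of energy is that height stated? From which zero is it counted? Let us take these questions one at a time.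

We need a convention for the numbers: barriers count from the isolated molecules, in gas-phase electronic energy, if nothing else is said. The source of coordinates and energies is OrbMol v2, a neural network potential. On that convention the calculation gives a barrier of 22.5 kcal/mol, in electronic energy, above the isolated molecules. A single starting conformer stands behind the barrier.

Now the kind of energy, going from the bare electronic energy to the free energy. In the treatment of low modes after Grimme, each vibration's entropy lies between that of a harmonic oscillator and that of a free rotor, and the softer the vibration, the closer to the rotor, while zero-point energy and enthalpy stay harmonic. In free energy (low modes treated after Grimme, 298 K, 1 atm), the barrier counted from the isolated molecules lies 14.2 kcal/mol above its value in electronic energy. The saddle point then shows a barrier of 36.7 kcal/mol, in free energy, above the separate molecules.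

Now the zero. With two partners, the count can begin at the molecules apart, or at the two partners lying together as one minimum. From the two partners' complex the electronic barrier is 7.2 kcal/mol higher than from the separate molecules. For the saddle point, that second zero gives a barrier of 29.7 kcal/mol, in electronic energy, above the complex of the two partners. Beside it, the free-energy count comes to a barrier of 30.6 kcal/mol, in free energy, above the complex of the two partners. The potential was built to copy ωB97M-V with def2-TZVPD.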